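`COc1cccc(/[CH:4]=[S+:3]/[O-:2])c1.C[C:7]#[C:9]Br`

We have two bonds to make, C4-C9 and O2-C7, and no bond is drawn as breaking outright. Let us put the reaction on the board: `COc1cccc(/[CH:4]=[S+:3]/[O-:2])c1.C[C:7]#[C:9]Br>>COc1cccc([C@@H:4]2[S:3][O:2][C:7](C)=[C:9]2Br)c1`. As drawn, from left to right, this step is a 1,3-dipolar cycloaddition of a sulfine (a thiocarbonyl oxide) to an alkyne.

Now we read the structures slowly. One molecule, `COc1cccc(/[CH:4]=[S+:3]/[O-:2])c1`, has C4 carrying one hydrogen and a benzene ring, with a methoxy group meta to C4 on that ring. C4 is double-bonded to S3, and S3 is bonded to O2. S3 bears a formal positive charge and O2 a formal negative charge. The other molecule, `C[C:7]#[C:9]Br`, has a triple bond between C7 and C9. C7 carries the methyl group and C9 carries the bromine. On the right we find `COc1cccc([C@@H:4]2[S:3][O:2][C:7](C)=[C:9]2Br)c1`, and we can trace its ring with a finger: C4 to S3, S3 to O2, O2 to C7, C7 to C9, and C9 back to C4. The ring of the product has five members. C4-S3 drops to a single bond. C9-C7 is triple on the left and double on the right, with the methyl group and the bromine still in place on C7 and C9. The formal charges on S3 and O2 are gone on the right.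

Before we walk the path, we agree on what our numbers mean. What follows is electronic energy at B3LYP-D3(BJ)/def2-SVP in the gas phase wherever nothing else is named, with each barrier counted from the complex of the two partners. The bond orders are of Wiberg's kind, in the IAO basis.

Now we walk the path from the reactant end. Our eyes go to C4 and C9, and to O2 and C7. At 24% of the stretch of the path in which the bonds change the electronic energy at B3LYP-D3(BJ)/def2-SVP in the gas phase is 15.7 kcal/mol above the complex of the two partners, with C4-C9 at 2.43 Å (bond order 0.16), O2-C7 at 2.32 Å (0.15).

Where does the transition state lie? The transition state lies at 36% of the stretch of the path in which the bonds change. How high does it stand? The climb comes out as a 17.4 kcal/mol barrier in electronic energy above the complex of the two partners at B3LYP-D3(BJ)/def2-SVP in the gas phase. Beside it stands a 23.7 kcal/mol barrier in electronic energy above the complex of the two partners at ωB97M-V/def2-TZVP//B3LYP-D3(BJ)/def2-SVP in the gas phase. How far have the bond changes come at that point? Judged by how far the bond changes have come at the transition state, 27% on average (under 40% early, over 60% late), the transition state is early; the per cent of the stretch says where it lies on the way, which is another measure. The path has a single stage.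

We take up C4-C9 and O2-C7 once more, now on the product side of the transition state. At 49% of the stretch of the path in which the bonds change the electronic energy at B3LYP-D3(BJ)/def2-SVP in the gas phase is 14.8 kcal/mol above the complex of the two partners, with C4-C9 at 2.10 Å (bond order 0.49), O2-C7 at 2.05 Å (0.42). The point at 49% of that stretch is not the path's end: its energy stands 72.7 kcal/mol above the minimum at the product end of the path. In the calculation the whole step has a reaction energy of -57.9 kcal/mol in electronic energy between the minima at the two ends of the path at B3LYP-D3(BJ)/def2-SVP in the gas phase. Oxidised sulfur needs a larger basis than def2-SVP. B3LYP-D3(BJ)/def2-SVP puts this step's reaction energy too low: on the same geometries ωB97M-V/def2-TZVP gives -52.2 kcal/mol.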